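Exam question: for the reaction `CC(C)/[CH:6]=[S+:2]/[O-:3].CC[C:4](C)=[CH2:5]>>CC[C@@:4]1(C)[O:3][S:2][C@H:6](C(C)C)[CH2:5]1`, trace the path from the reactant end to the product end and state where the transition state lies and how high the barrier is.

Two bonds have to be made, C6-C5 and O3-C4, and the drawing shows no bond that has to be broken outright. C6-S2, drawn double in the sulfine `CC(C)/[CH:6]=[S+:2]/[O-:3]`, drops to a single bond. C5-C4, drawn double in the alkene `[CH2:5]=[C:4](C)CC`, drops to a single bond. In the sulfine, C6 carries an isopropyl group and one hydrogen, and S2 stands between C6 and O3, with the formal positive charge on S2 and the formal negative charge on O3. In the alkene, C4 carries a methyl group and an ethyl group, and C5 is a methylene end. C6 is tied to C5 and O3 to C4, so the two ends of the chain C6, S2, O3 are joined to the two alkene carbons. The product `CC[C@:4]1(C)[CH2:5][C@@H:6](C(C)C)[S:2][O:3]1` is a five-membered ring. Going round it, C4 is bonded to O3, O3 to S2, S2 to C6, C6 to C5 and C5 back to C4. In it, C4 still carries the methyl and ethyl groups and C6 the isopropyl group and its hydrogen.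

As drawn, from left to right, this step is a 1,3-dipolar cycloaddition of a sulfine (a thiocarbonyl oxide) to an alkene.

The transition state is endo, with methyl as the reference group. Energies and bond orders come next. On the conventions, the level is B3LYP-D3(BJ)/def2-SVP in the gas phase and the energies are given in electronic energy, unless something else is named; a barrier is counted from the complex of the two partners. Along the path, by bond order is meant the Wiberg bond order in the IAO basis, by charge the IAO charge.

Look at the distance between C6 and C5 and the distance between O3 and C4: 24% into the stretch of the path in which the bonds change, the electronic energy at B3LYP-D3(BJ)/def2-SVP in the gas phase stands at 11.3 kcal/mol above the complex of the two partners; C6-C5 is 2.45 Å long (bond order 0.16), O3-C4 is 2.53 Å long (0.10).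

Where does the transition state lie? The transition state lies at 42% of the stretch of the path in which the bonds change.

How high does it stand? The calculation finds a barrier of 13.9 kcal/mol in electronic energy above the complex of the two partners at B3LYP-D3(BJ)/def2-SVP in the gas phase. Beside it stands a barrier of 20.9 kcal/mol in electronic energy above the complex of the two partners at ωB97M-V/def2-TZVP//B3LYP-D3(BJ)/def2-SVP in the gas phase.

How far have the two forming bonds changed at the transition state? The two forming bonds have made 32% of their change in bond order at the transition state, on average: by that measure (under 40% early, over 60% late) it is early; where it lies on the way, in per cent of the stretch, is another measure. Along the path the bonds change in one stage.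

The same pairs of atoms, C6 with C5 and O3 with C4, come up once more: 49% into the stretch of the path in which the bonds change, the electronic energy at B3LYP-D3(BJ)/def2-SVP in the gas phase stands at 13.3 kcal/mol above the complex of the two partners; C6-C5 is 2.09 Å long (bond order 0.52), O3-C4 is 2.27 Å long (0.30).

The point at 49% of that stretch is not the path's end: its energy stands 50.6 kcal/mol above the minimum at the product end of the path. The step has a -37.3 kcal/mol reaction energy in electronic energy between the minima at the two ends of the path at B3LYP-D3(BJ)/def2-SVP in the gas phase. A basis as small as def2-SVP describes oxidised sulfur poorly. B3LYP-D3(BJ)/def2-SVP puts this step's reaction energy too low: on the same geometries ωB97M-V/def2-TZVP gives -32.3 kcal/mol.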